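The trifluoromethoxy member: `CC(C)/[CH:7]=[S+:5]/[O-:3].C/[CH:8]=[CH:9]/OC(F)(F)F>>CC(C)[C@@H:7]1[S:5][O:3][C@@H:9](OC(F)(F)F)[C@@H:8]1C`

The methyl member: `CC(C)/[CH:7]=[S+:5]/[O-:3].C/[CH:8]=[CH:9]/C>>CC(C)[C@@H:7]1[S:5][O:3][C@@H:9](C)[C@@H:8]1C`

The two reactions drawn here belong to one class: read from left to right, each is a 1,3-dipolar cycloaddition of a sulfine (a thiocarbonyl oxide) to an alkene.

Same in both reactions: the dipole `CC(C)/[CH:7]=[S+:5]/[O-:3]`, a sulfine with the chain C7, S5, O3. C7 carries an isopropyl group and one hydrogen and is double-bonded to S5; S5 holds the positive formal charge and O3, singly bonded to S5, the negative one. Same too is the alkene carbon C8, which carries a methyl group and one hydrogen and is double-bonded to C9. Each alkene is drawn trans. Two bonds form in each reaction: C7-C8 and O3-C9. C7-S5 drops to a single bond, C8-C9 drops to a single bond, and no bond is drawn as breaking outright. The one group that changes sits on C9: the trifluoromethoxy member has a trifluoromethoxy group there, joined to C9 through its oxygen, and the methyl member has a methyl group. C9 is one end of the new O3-C9 bond: the varied group stands directly on a reacting atom. Each product is a neutral saturated five-membered ring running C7, S5, O3, C9, C8 and closing back to C7, with the isopropyl group on C7, the methyl group on C8 and the varied group on C9.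

Both members' barriers are counted from the separated molecules; each structure is optimised at B3LYP-D3(BJ)/def2-SVP, and the harmonic frequencies are computed on it at the same level; all barriers here come from one level, B3LYP-D3(BJ)/def2-SVP, in the gas phase; two barriers that lie 1.0 kcal/mol or less apart count as too close to call; a zero-point-corrected energy holds the electronic energy and the zero-point energy of the harmonic vibrations. The trifluoromethoxy member comes to a barrier of 7.5 kcal/mol in electronic energy, the methyl member to one of 8.7 kcal/mol: the two lie 1.2 kcal/mol apart, and the trifluoromethoxy member has the lower barrier. The trifluoromethoxy member's barrier stands at 9.0 kcal/mol and the methyl member's at 10.2 kcal/mol in the zero-point-corrected energy; the gap is 1.2 kcal/mol, and the lower barrier is the trifluoromethoxy member's. The change from electronic energy to the zero-point-corrected energy moves the trifluoromethoxy member's barrier by +1.5 kcal/mol and the methyl member's by +1.5 kcal/mol: taken as the methyl member's barrier less the trifluoromethoxy member's, the gap is +1.2 kcal/mol before the change and after, no move to the tenth. Across 436 counted pairs of 356 reactions in this class, the median size of a barrier's move is 1.5 kcal/mol, that of a gap's move 0.1 kcal/mol; 0.3 kcal/mol or less holds for eight of ten gaps; 297 of the pairs have a gap that is called in electronic energy: in the zero-point-corrected energy the order is kept in 288 of these, turned round in none and too close to call in 9; the count holds this pair too. Where a further pair of the class comes in, what the gap is in electronic energy serves as the estimate in the zero-point-corrected energy, and 0.3 kcal/mol is what eight of ten keep within; against a gap's 0.1 kcal/mol, a barrier's own median move is 1.5 kcal/mol: twice as much or more; the 0.3 kcal/mol comes from the spread of the gaps' moves and holds nothing of the error of the harmonic treatment. This pair's own move of the gap, 0.0 kcal/mol, lies within the 0.3 kcal/mol of eight in ten; and the order stands: the lower barrier is the trifluoromethoxy member's in electronic energy and in the zero-point-corrected energy.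

How often such an estimate holds was counted on some computed cases of the class; for further cases it may hold less often.

The def2-SVP basis is too small for the bonds of oxidised sulfur. Outside that comparison, on the same geometries, the more reliable ωB97M-V/def2-TZVP gives electronic barriers of 19.1 kcal/mol for the trifluoromethoxy member and 19.7 kcal/mol for the methyl member.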